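Look at the two molecules before anything moves. In `C/[C:9](=[S+:3]\[O-:5])C1CC1` the carbon C9 carries a methyl group and a cyclopropyl group and is double-bonded to S3, which bears a positive charge, while O5 on sulfur bears a negative one. In `[CH:8]#[C:7]C(C)=O` the triple bond joins C7 and C8, with the acetyl group on C7 and a hydrogen on C8. Now read the step as drawn: `C/[C:9](C1CC1)=[S+:3]\[O-:5].CC(=O)[C:7]#[CH:8]>>CC(=O)[C:7]1=[CH:8][O:5][S:3][C@:9]1(C)C1CC1`.

The step drawn here, read from left to right, is a 1,3-dipolar cycloaddition of a sulfine (a thiocarbonyl oxide) to an alkyne.

What changes? Two bonds form, C9-C7 and O5-C8. C9-S3 drops to a single bond and C7-C8 drops to a double bond. The product carries a five-membered ring.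

How high should the climb be? The forecaster reasoned that the acetyl group should lower the alkyne's empty orbital and reduce the barrier. It reasoned that the two groups on C9 would force a somewhat distorted approach. It judged that a sulfine should be a reactive dipole that distorts cheaply.

And where should the step end? The forecaster reasoned that exchanging an alkyne pi bond and the weak carbon-sulfur pi bond for two new sigma bonds should release energy. It expected the loss of charge separation to help. It expected the new five-membered ring and the weak sulfur-oxygen single bond to work against this. It expected the step to run downhill, though less steeply than for all-carbon or nitrogen dipoles adding to alkynes.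

Now to the calculation: what follows is electronic energy at ωB97M-V/def2-TZVP on geometries from B3LYP-D3(BJ)/def2-SVP in the gas phase wherever nothing else is named, with each barrier counted from the separated molecules. For this saddle point you get a barrier of 16.9 kcal/mol in electronic energy above the separated molecules at ωB97M-V/def2-TZVP//B3LYP-D3(BJ)/def2-SVP in the gas phase. On the height of the climb, the blind forecast of 17.0 kcal/mol for the barrier in electronic energy above the separated molecules at ωB97M-V/def2-TZVP//B3LYP-D3(BJ)/def2-SVP in the gas phase was 0.1 kcal/mol too high, which counts as a hit.

But from where do you count? Counted from the complex of the two partners the barrier in electronic energy at B3LYP-D3(BJ)/def2-SVP in the gas phase is 11.9 kcal/mol higher than counted from the separated molecules. The depth of the complex is no sharp number here: in a double-zeta basis close partners borrow each other's basis functions, and that lowers both the complex and the transition state by a few kcal/mol against the separated molecules. Go back now to the setting you started from. From that complex the calculation has a barrier of 24.5 kcal/mol in electronic energy above the complex of the two partners at ωB97M-V/def2-TZVP//B3LYP-D3(BJ)/def2-SVP in the gas phase.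

What if you keep the geometries and change the method? With the saddle point and the minima on both sides kept as optimised at B3LYP-D3(BJ)/def2-SVP, the barrier in electronic energy above the separated molecules in the gas phase comes to 4.4 kcal/mol at B3LYP-D3(BJ)/def2-SVP, 4.5 kcal/mol at B3LYP-D3(BJ)/6-31G(d), 13.8 kcal/mol at B3LYP-D3(BJ)/def2-TZVP, 18.9 kcal/mol at ωB97X-D/def2-TZVP and 16.9 kcal/mol at ωB97M-V/def2-TZVP. Take each change in turn, starting from the level of the geometry. Going from B3LYP-D3(BJ)/def2-SVP to B3LYP-D3(BJ)/6-31G(d)//B3LYP-D3(BJ)/def2-SVP, in electronic energy in the gas phase, moves the barrier, counted from the separated molecules, by 0.1 kcal/mol, which counts as about the same. Next, going from B3LYP-D3(BJ)/def2-SVP to B3LYP-D3(BJ)/def2-TZVP//B3LYP-D3(BJ)/def2-SVP, in electronic energy in the gas phase, raises the barrier, counted from the separated molecules, by 9.5 kcal/mol. Then, going from B3LYP-D3(BJ)/def2-SVP to ωB97X-D/def2-TZVP//B3LYP-D3(BJ)/def2-SVP, in electronic energy in the gas phase, raises the barrier, counted from the separated molecules, by 14.5 kcal/mol.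

Last, change the surroundings of the molecules. Going from the gas phase to a conductor-like polarizable continuum model of acetonitrile at B3LYP-D3(BJ)/def2-SVP, in electronic energy, raises the barrier, counted from the separated molecules, by 2.3 kcal/mol, and going from the gas phase to the SMD (solvation model based on density) continuum model of acetonitrile at B3LYP-D3(BJ)/def2-SVP, in electronic energy, raises the barrier, counted from the separated molecules, by 2.2 kcal/mol. Then, going from the gas phase to a conductor-like polarizable continuum model of toluene at B3LYP-D3(BJ)/def2-SVP, in electronic energy, raises the barrier, counted from the separated molecules, by 1.2 kcal/mol, and going from the gas phase to the SMD (solvation model based on density) continuum model of toluene at B3LYP-D3(BJ)/def2-SVP, in electronic energy, raises the barrier, counted from the separated molecules, by 1.9 kcal/mol.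

Where does all this lead? The step has a -48.7 kcal/mol reaction energy in electronic energy between the minima at the two ends of the path at ωB97M-V/def2-TZVP//B3LYP-D3(BJ)/def2-SVP in the gas phase. It also has a -57.0 kcal/mol reaction energy in electronic energy between the minima at the two ends of the path at B3LYP-D3(BJ)/def2-SVP in the gas phase. You can also quote a -56.2 kcal/mol reaction energy in electronic energy between the separate, relaxed molecules of the two sides at ωB97M-V/def2-TZVP//B3LYP-D3(BJ)/def2-SVP in the gas phase. The blind forecast of -38.0 kcal/mol for the reaction energy in electronic energy between the separate, relaxed molecules of the two sides at ωB97M-V/def2-TZVP//B3LYP-D3(BJ)/def2-SVP in the gas phase was 18.2 kcal/mol too high.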